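Can you walk me through what happens when this diazo compound meets the three-membered ring, and how high the barrier is?

Let us start from the drawing: `COC(=O)[C:5](S(C)(=O)=O)=[N+:7]=[N-:3].C1[CH:9]=[CH:1]1>>COC(=O)[C@@:5]1(S(C)(=O)=O)[N:7]=[N:3][C@@H:1]2C[C@H:9]12`. On the left, C5 carries an ester group and a methylsulfonyl group, and it is doubly bonded to N7. N7 bears the formal plus charge, and N3, at the end of the chain, bears the formal minus charge. The partner is a ring of three carbons: C9 and C1 are joined by the double bond, and each of them is also bonded to the one unlabelled methylene carbon.

Now read the right-hand side. C5 still holds its ester group and its methylsulfonyl group, but it is now bonded to C9, and N3 is bonded to C1. Those are the two bonds that form. C5, N7, N3, C1 and C9 make up a new ring of five atoms, so the product has a five-membered ring sharing C9-C1 with the three-membered ring. C5-N7 drops to a single bond, and C9-C1 drops to a single bond. On this side, N7 and N3 are joined by a double bond inside the new ring.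

The step drawn here, read from left to right, is a 1,3-dipolar cycloaddition of a diazo compound to an alkene.

Two conventions will help you read the numbers. For the energies, what follows is electronic energy at B3LYP-D3(BJ)/def2-SVP in the gas phase, with each barrier counted from the complex of the two partners, wherever nothing else is named. For the bonds, charges are IAO charges and bond orders are Wiberg bond orders in the IAO basis.

The drawing leaves several things open, and we can take them in turn as we walk along the path from the reactant end.

Where does the transition state lie? The transition state is reached at 31% of the stretch of the path in which the bonds change. At that point, look at the atoms C5 and C9, and the atoms N3 and C1. Once 31% of the stretch of the path in which the bonds change lies behind, the electronic energy at B3LYP-D3(BJ)/def2-SVP in the gas phase has come to 14.1 kcal/mol above the complex of the two partners; C5-C9 measures 2.30 Å (bond order 0.28), N3-C1 measures 2.27 Å (0.28).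

How high is the barrier? The calculation finds a barrier that comes to 14.1 kcal/mol in electronic energy above the complex of the two partners at B3LYP-D3(BJ)/def2-SVP in the gas phase. Beside it stands a barrier that comes to 18.1 kcal/mol in electronic energy above the complex of the two partners at ωB97M-V/def2-TZVP//B3LYP-D3(BJ)/def2-SVP in the gas phase.

How far have the two forming bonds come at the transition state? The two forming bonds have made 27% of their change in bond order at the transition state, on average: by that measure (under 40% early, over 60% late) it is early; where it lies on the way, in per cent of the stretch, is another measure.

The path has a single stage.

Now turn to C5-C9 and N3-C1 once more, on the other side of the barrier. Once 97% of the stretch of the path in which the bonds change lies behind, the electronic energy at B3LYP-D3(BJ)/def2-SVP in the gas phase has come to 35.6 kcal/mol below the complex of the two partners; C5-C9 measures 1.60 Å (bond order 0.95), N3-C1 measures 1.59 Å (0.94). At 97% of that stretch the path is not yet at its end: the energy there lies 11.9 kcal/mol above the minimum at the product end of the path. The calculation gives a reaction energy of -47.5 kcal/mol in electronic energy between the minima at the two ends of the path at B3LYP-D3(BJ)/def2-SVP in the gas phase.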